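In the reaction `CC/[N:8]=[C:5](\C)[N:7](C)[C:9](=O)c1ccncc1>>CC[N:8](/[C:5](C)=[N:7]/C)[C:9](=O)c1ccncc1`, the bond C9-N8 has to be made and the bond C9-N7 has to be broken. The step drawn here, read from left to right, is a 1,3-shift of an acyl group between the two nitrogens of an amidine. Apart from its pyridine ring, the reactant `CC/[N:8]=[C:5](\C)[N:7](C)[C:9](=O)c1ccncc1` is an open chain, and it carries no formal charge. Its reacting core is the sequence N8, C5, N7, C9. N8 bears an ethyl group and is joined to C5 by a double bond. C5 bears a methyl group and is joined to N7 by a single bond. N7 has three single bonds to carbon: one to C5, one to a methyl group and one to C9. C9 is a carbonyl carbon; it bears a doubly bound oxygen and a pyridine ring, attached at the ring carbon para to the ring nitrogen. In the reactant, C5 and N7 stand between N8 and C9 along the chain, and N8 has no bond to C9. Four bonds change as drawn. C9-N8 forms and C9-N7 breaks; N7-C5 rises to a double bond and C5-N8 drops to a single bond. The carbonyl oxygen and the pyridine ring stay on C9, the ethyl group stays on N8, and the two methyl groups stay on C5 and N7. The product `CC[N:8]([C:9](=O)c1ccncc1)/[C:5](C)=[N:7]/C` is an isomer of the reactant, again with no formal charge: N8 now has three single bonds, to the ethyl group, to C5 and to C9, while N7 now bears its methyl group and the double bond to C5. Both barriers are electronic energies in the gas phase, counted from the reactant at its lowest located minimum, on geometries from B3LYP-D3(BJ)/def2-SVP. +0.6 kcal/mol: by so much this step's barrier moves from B3LYP-D3(BJ)/def2-SVP, 27.2 kcal/mol, to ωB97M-V/def2-TZVP, 27.8 kcal/mol. Over 49 steps of the class, computed alike, that change has a median of +1.4 kcal/mol; its middle eight tenths run from +0.8 kcal/mol to +2.0 kcal/mol: this step lies under the lower end of that span. Add the class's median to a barrier at B3LYP-D3(BJ)/def2-SVP: in eight of ten or more of these steps the sum lay within 0.6 kcal/mol of the barrier at ωB97M-V/def2-TZVP; on a next step of the class allow for as much. For this step the sum is 28.6 kcal/mol and the barrier at ωB97M-V/def2-TZVP 27.8 kcal/mol: 0.8 kcal/mol apart, outside the allowance; taken as it is, the barrier at B3LYP-D3(BJ)/def2-SVP misses that at ωB97M-V/def2-TZVP by 0.6 kcal/mol; this step is one of the 49 steps counted.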